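Start with the drawing: `C[C:2]#[N+:8][CH2-:5].CC[C:1]#[C:9]C>>CC[C:1]1=[C:9](C)[C:2](C)=[N:8][CH2:5]1`. The first reactant, `[CH2-:5][N+:8]#[C:2]C`, has a methyl group on C2 and a bare methylene end at C5, with N8 between them. The alkyne `C[C:9]#[C:1]CC` has a methyl group on C9 and an ethyl group on C1. Two bonds form, C2-C9 and C5-C1. The C9-C1 triple bond of the alkyne and the C2-N8 triple bond of the first reactant are each drawn as a double bond in the product. That product, `CC[C:1]1=[C:9](C)[C:2](C)=[N:8][CH2:5]1`, is a five-membered ring. The second reaction uses `C[C:9]#[C:1]COC` as its alkyne, and the methoxymethyl group now stands where the ethyl group stood. The change sits on C1, an atom at one end of a new bond, and the oxygen of the group stands one carbon away from C1.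

The forecaster reasoned that the step would hinge on how well the alkyne could accept electron density from the other reactant. An ethyl group should leave the alkyne somewhat reluctant. The oxygen of the methoxymethyl group should pull electron density inductively and make C1 a slightly better acceptor for C5. The forecaster argued that the oxygen could also make a weak polar contact in the transition state. Both effects should point the same way. The forecaster expected the methoxymethyl member to have the lower barrier, and it guessed the size of the gap as well.

Unless the sentence names something else, read every energy as electronic energy at ωB97M-V/def2-TZVP on geometries from B3LYP-D3(BJ)/def2-SVP in the gas phase and every barrier as measured from the separated molecules. The blind forecast that the methoxymethyl member would have the lower barrier holds: the barrier in electronic energy above the separated molecules at ωB97M-V/def2-TZVP//B3LYP-D3(BJ)/def2-SVP in the gas phase for the methoxymethyl member, 8.9 kcal/mol, is lower than that for the ethyl member, 11.5 kcal/mol. On the size of the gap, the blind forecast of 1.2 kcal/mol for the gap by which the methoxymethyl member would lie below the other, both barriers taken in electronic energy above the separated molecules at ωB97M-V/def2-TZVP//B3LYP-D3(BJ)/def2-SVP in the gas phase, came out 1.4 kcal/mol too small, which counts as a hit. With the group on C1 swapped, the barrier in electronic energy above the separated molecules at ωB97M-V/def2-TZVP//B3LYP-D3(BJ)/def2-SVP in the gas phase of the methoxymethyl member lies 2.6 kcal/mol below that of the ethyl member.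

Now each transition state, one bond at a time. The bond to ask about is C5-C1, which ends on the carbon that carries the changed group. C5-C1 at the transition state of the methoxymethyl member, 2.54 Å, is longer than that bond at the transition state of the ethyl member, 2.49 Å. On the bond that joins the two methyl-bearing carbons, C2-C9 at the transition state of the methoxymethyl member, 2.43 Å, is shorter than C5-C1, 2.54 Å. The ethyl member shows lengths of 2.46 Å for C2-C9 and 2.49 Å for C5-C1 at the transition state of the ethyl member.

How far has each bond come? The bond orders are of Wiberg's kind, in the IAO basis, at B3LYP-D3(BJ)/def2-SVP. The two members are about the same in the C2-C9 distance, the share of its change in bond order that C2-C9 has made and the share of its change in bond order that C5-C1 has made, all at the transition state. At the transition state of the ethyl member, C5-C1 and C2-C9 are about equally far along, and C2-C9 and C5-C1 are about equally far along at the transition state of the methoxymethyl member. As for the place on the path, the transition state is early in both members.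

The step ends at the ring, and the reaction energy in electronic energy between the separate, relaxed molecules of the two sides at ωB97M-V/def2-TZVP//B3LYP-D3(BJ)/def2-SVP in the gas phase for the ethyl member, -94.6 kcal/mol, is higher than that for the methoxymethyl member, -96.4 kcal/mol. A second pair of barriers stands beside these: the barrier in electronic energy above the separated molecules at B3LYP-D3(BJ)/def2-SVP in the gas phase for the ethyl member, 9.0 kcal/mol, is higher than that for the methoxymethyl member, 6.3 kcal/mol.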